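`CC(C)(C)[S:6][O:3][CH2:8][C:9]#[C:7]C(F)(F)F`

How high does the barrier stand for one sulfur-shifting step when the group on the alkyne carbon C7 is changed, and which other computed quantity changes along with it from member to member?

The trifluoromethyl member shows the step as drawn: `CC(C)(C)[S:6][O:3][CH2:8][C:9]#[C:7]C(F)(F)F>>CC(C)(C)[S@@:6](=[O:3])[C:7](C(F)(F)F)=[C:9]=[CH2:8]`. All eight members share this skeleton. A tert-butyl group stands on S6, S6 is joined to O3, O3 to the methylene carbon C8, C8 to C9, and C9 is triple-bonded to C7. In the step C7-S6 forms and C8-O3 breaks, and at the transition state the reacting atoms S6, O3, C8, C9 and C7 form a ring of five atoms in every member. As drawn, the oxygen stays on sulfur and ends as the doubly bonded oxygen of a sulfoxide: O3-S6 rises to a double bond. C9-C8 rises to a double bond as well, and the triple bond between C7 and C9 is a double bond in the product, leaving the three carbons as an allene with S6 on C7.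

What differs is the group on C7, the very carbon that takes up the new bond to S6. In each member the atom attached to C7 is a carbon, and the members fall into four pairs by what the group holds. The trifluoromethyl and difluoromethyl groups, the latter as in `CC(C)(C)[S:6][O:3][CH2:8][C:9]#[C:7]C(F)F`, place three and two fluorines on that carbon. The 1,3-dioxolan-2-yl group, `CC(C)(C)[S:6][O:3][CH2:8][C:9]#[C:7]C1OCCO1`, places two oxygens on it, and the methoxymethyl group, `COC[C:7]#[C:9][CH2:8][O:3][S:6]C(C)(C)C`, has one oxygen there. A nitrile marks the third pair: in the cyano member, `CC(C)(C)[S:6][O:3][CH2:8][C:9]#[C:7]C#N`, its carbon is bonded to C7 directly, and in the cyanomethyl member, `CC(C)(C)SOCC#CCC#N`, a methylene lies between. The ethyl member, `CCC#CCOSC(C)(C)C`, and the cyclopropyl member, `CC(C)(C)SOCC#CC1CC1`, form a hydrocarbon pair, the latter with a ring of three carbons.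

How high is each barrier, and do the pairs stay together? Here the level is ωB97M-V/def2-TZVP//B3LYP-D3(BJ)/def2-SVP in the gas phase, energies are told in electronic energy and a barrier is measured from the reactant at its lowest located minimum, save where something else is named. In the calculation, the lowest barriers in electronic energy above the reactant at its lowest located minimum at ωB97M-V/def2-TZVP//B3LYP-D3(BJ)/def2-SVP in the gas phase in the series are about the same: 13.1 kcal/mol for the difluoromethyl member and 13.3 kcal/mol for the trifluoromethyl member. The calculation also finds that the highest barriers in electronic energy above the reactant at its lowest located minimum at ωB97M-V/def2-TZVP//B3LYP-D3(BJ)/def2-SVP in the gas phase in the series are about the same: 23.2 kcal/mol for the ethyl member and 22.6 kcal/mol for the cyclopropyl member. Of the four remaining members, the barrier in electronic energy above the reactant at its lowest located minimum at ωB97M-V/def2-TZVP//B3LYP-D3(BJ)/def2-SVP in the gas phase for the 1,3-dioxolan-2-yl member, 17.6 kcal/mol, is lower than that for the methoxymethyl member, 18.8 kcal/mol. The calculation returns a barrier of 18.6 kcal/mol in electronic energy above the reactant at its lowest located minimum at ωB97M-V/def2-TZVP//B3LYP-D3(BJ)/def2-SVP in the gas phase for the cyanomethyl member. Next to it stands a barrier of 19.3 kcal/mol in electronic energy above the reactant at its lowest located minimum at ωB97M-V/def2-TZVP//B3LYP-D3(BJ)/def2-SVP in the gas phase for the cyano member. All eight barriers lie within a range of 10.1 kcal/mol between the lowest and the highest value of the barrier in electronic energy above the reactant at its lowest located minimum at ωB97M-V/def2-TZVP//B3LYP-D3(BJ)/def2-SVP in the gas phase in the series.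

Does the reaction energy go along with the barrier across these members? The calculation places the members in rising order of the reaction energy in electronic energy between the reactant and the product, each at its lowest located minimum at ωB97M-V/def2-TZVP//B3LYP-D3(BJ)/def2-SVP in the gas phase: the difluoromethyl member, -7.0 kcal/mol, and the cyanomethyl member, -6.6 kcal/mol, and the trifluoromethyl member, -6.6 kcal/mol, about the same; the 1,3-dioxolan-2-yl member, -5.3 kcal/mol, and the methoxymethyl member, -5.1 kcal/mol, about the same; the cyclopropyl member, -3.8 kcal/mol, and the cyano member, -3.7 kcal/mol, and the ethyl member, -3.5 kcal/mol, about the same. Among the eight members, in every pair that differs in both, the lower barrier in electronic energy above the reactant at its lowest located minimum at ωB97M-V/def2-TZVP//B3LYP-D3(BJ)/def2-SVP in the gas phase goes with the lower reaction energy between the reactant and the product, each at its lowest located minimum; in five further pairs the barrier differs though the reaction energy does not.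

Turning to the transition states, the bond orders are of Wiberg's kind, in the IAO basis and the charges are IAO charges, at B3LYP-D3(BJ)/def2-SVP. How far has the new bond C7-S6 come at each of them? The optimised structures arrange the members in rising order of the share of its change in bond order that C7-S6 has made at the transition state: the cyclopropyl member, 48%, and the ethyl member, 48%, about the same; the cyano member, 56%, and the methoxymethyl member, 56%, about the same; the cyanomethyl member, 67%, and the 1,3-dioxolan-2-yl member, 68%, about the same; the difluoromethyl member, 82%, and the trifluoromethyl member, 83%, about the same. The next look goes to the bond that breaks. C7-S6 is further along than C8-O3 at the transition state of the trifluoromethyl member, and C7-S6 is further along than C8-O3 at the transition state of the difluoromethyl member. At the transition state of the cyanomethyl member, C8-O3 is less advanced than C7-S6, and at the transition state of the 1,3-dioxolan-2-yl member, C8-O3 is less advanced than C7-S6. Along the path, the transition state of the trifluoromethyl member is late, and the transition state of the difluoromethyl member is late. In the hydrocarbon pair, the transition state of the ethyl member is central, and the transition state of the cyclopropyl member is central.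

Does the charge on C7 at the transition state go along with the barrier? In the calculation the fluorinated pair has C7 with a charge of -0.23 e at the transition state of the trifluoromethyl member and C7 with a charge of -0.20 e at the transition state of the difluoromethyl member. The oxygen-bearing pair has C7 with a charge of -0.16 e at the transition state of the 1,3-dioxolan-2-yl member and C7 with a charge of -0.11 e at the transition state of the methoxymethyl member. The nitrile pair has C7 with a charge of -0.14 e at the transition state of the cyano member and C7 with a charge of -0.12 e at the transition state of the cyanomethyl member. The hydrocarbon pair has C7 with a charge of -0.07 e at the transition state of the ethyl member and C7 with a charge of -0.07 e at the transition state of the cyclopropyl member. Among the eight members, in every pair that differs in both, the lower barrier in electronic energy above the reactant at its lowest located minimum at ωB97M-V/def2-TZVP//B3LYP-D3(BJ)/def2-SVP in the gas phase goes with the more negative charge on C7 at the transition state; in one further pair the barrier differs though that charge does not.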